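The forecaster thought at once of a four-carbon chain whose two ends would have to meet. What do the structures as drawn allow one to say? The reactant `C/[CH:2]=[CH:8]/[C:1](N)=[C:5](/C)N` carries the chain C2, C8, C1, C5, with amino groups on C1 and C5 and a methyl group on each of C2 and C5. The product `C[CH:2]1[CH:8]=[C:1](N)[C:5]1(C)N` is a ring of four atoms. C5-C2 forms, and nothing breaks. C1-C5 drops to a single bond, C1-C8 rises to a double bond, and C8-C2 drops to a single bond.

How would one get from there to numbers? The forecaster reasoned that the amino group on C5 would give up its conjugation with the chain once C5 became saturated. It reasoned that the amino group on C1 would keep its partner double bond, and that this would soften the cost somewhat. The forecaster thought the groups on C5 and C2 would resist the approach of the two ends. The forecaster concluded that the product should lie above the reactant, and that the transition state should therefore lie toward the product side. It expected a barrier somewhat above that of an unsubstituted closure, and it expected a comparatively tight distance between the two ends.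

What has to be known first is the geometry of the saddle point. The calculation gives C5-C2 measuring 2.22 Å at the transition state, to be set beside C5-C2 measuring 1.59 Å at the product end of the path. Is it a true saddle point? The vibrational analysis gives a single imaginary frequency of 435i cm-1, and the path runs in one stage.

How far has the bonding moved at that point? A convention is needed here: by bond order is meant the Wiberg bond order in the IAO basis, by charge the IAO charge, at B3LYP-D3(BJ)/def2-SVP. The calculation then gives a bond order of 0.50 for C5-C2 at the transition state, and C5-C2 stands at 49% of its change in bond order. Along the rest of the chain it gives a bond order of 1.20 for C1-C5, a bond order of 1.50 for C1-C8 and a bond order of 1.31 for C8-C2. Does charge build up on the two ends? The calculation gives C5 with a charge of 0.07 e at the reactant end of the path and C2 with a charge of -0.15 e. At the saddle point it gives C5 with a charge of 0.09 e at the transition state and C2 with a charge of -0.10 e.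

How high is the climb, and where does the product lie? Another convention comes in: energies are given in electronic energy at ωB97M-V/def2-TZVP//B3LYP-D3(BJ)/def2-SVP in the gas phase, unless something else is named, and a barrier is counted from the minimum at the reactant end of the path. The calculation gives a barrier of 44.2 kcal/mol in electronic energy above the minimum at the reactant end of the path at ωB97M-V/def2-TZVP//B3LYP-D3(BJ)/def2-SVP in the gas phase. For the ring as against the open chain it gives a reaction energy of 4.2 kcal/mol in electronic energy between the minima at the two ends of the path at ωB97M-V/def2-TZVP//B3LYP-D3(BJ)/def2-SVP in the gas phase.

Now the verdicts, item by item. On the distance between the two ends: the blind forecast of 2.10 Å for C5-C2 at the transition state came out 0.12 Å too short, which counts as a hit. On the place of the saddle point along the path: the blind forecast that the transition state would be late does not hold: the transition state is central. On the height of the climb: the blind forecast of 42.0 kcal/mol for the barrier in electronic energy above the minimum at the reactant end of the path at ωB97M-V/def2-TZVP//B3LYP-D3(BJ)/def2-SVP in the gas phase came out 2.2 kcal/mol too low.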